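`N#C[C:3](/[CH:4]=[CH:9]\[CH3:2])=[O:5]`

Let us look at what is attached to the reacting atoms. O5 is the carbonyl oxygen on C3, and C3 also carries the cyano group. C2 is a methyl carbon on C9, and H2 is one of its hydrogens. C4 and C9 share the double bond that joins the two ends, with the methyl group and the acyl group cis as drawn. Here is the whole step: `N#C[C:3](/[CH:4]=[CH:9]\[CH3:2])=[O:5]>>N#C/[C:3](=[CH:4]/[CH:9]=[CH2:2])[OH:5]`.

We read off the changes: H2-C2 breaks, H2-O5 forms, C2-C9 rises to a double bond, C9-C4 drops to a single bond, C4-C3 rises to a double bond, and C3-O5 drops to a single bond. As drawn, from left to right, this step is a [1,5] sigmatropic shift of hydrogen from a methyl group, cis to the carbonyl group, to the oxygen of an enone or enal, giving a dienol.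

The forecaster reasoned that the cis arrangement would let H2 reach O5 through a cyclic array. The forecaster thought the hydrogen would have to cross between atoms far apart. It pictured a tight ring around a rather linear carbon-hydrogen-oxygen array, and it expected that array to cost energy. The forecaster argued that an oxygen acceptor would ease the transfer somewhat. It reasoned that the cyano group would help charge flow toward O5. For the end point, the forecaster reasoned that turning a ketone into an enol would cost energy. It expected the conjugated diene and the enol double bond conjugated with the cyano group to win back part of that cost. It concluded that the dienol would end above the enone.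

For the bookkeeping, unless something else is named, barriers are counted from the reactant at its lowest located minimum and given in electronic energy, in the gas phase, at ωB97M-V/def2-TZVP//B3LYP-D3(BJ)/def2-SVP. The calculation gives a 30.5 kcal/mol barrier at ωB97M-V/def2-TZVP//B3LYP-D3(BJ)/def2-SVP in the gas phase, in electronic energy, above the reactant at its lowest located minimum. On the height of that saddle point, the blind forecast of 37.0 kcal/mol for the barrier in electronic energy above the reactant at its lowest located minimum at ωB97M-V/def2-TZVP//B3LYP-D3(BJ)/def2-SVP in the gas phase lies 6.5 kcal/mol over the calculated value.

We can write the same saddle point in other currencies. Beside it we put a 27.9 kcal/mol barrier at ωB97M-V/def2-TZVP//B3LYP-D3(BJ)/def2-SVP in the gas phase, in electronic energy with zero-point energy, above the reactant at its lowest located minimum. Then comes a 27.1 kcal/mol barrier at ωB97M-V/def2-TZVP//B3LYP-D3(BJ)/def2-SVP in the gas phase, in enthalpy, above the reactant at its lowest located minimum. The next entry is a 29.2 kcal/mol barrier at ωB97M-V/def2-TZVP//B3LYP-D3(BJ)/def2-SVP in the gas phase, in free energy (harmonic, 1 atm), above the reactant at its lowest located minimum.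

The standard state of a free energy for a dissolved substance is the reference concentration at which that substance is counted.

With that reference in place, the entry becomes a 29.2 kcal/mol barrier at ωB97M-V/def2-TZVP//B3LYP-D3(BJ)/def2-SVP in the gas phase, in free energy (harmonic, 1 M), above the reactant at its lowest located minimum. The low modes bring us to a 28.8 kcal/mol barrier at ωB97M-V/def2-TZVP//B3LYP-D3(BJ)/def2-SVP in the gas phase, in free energy (low modes after Grimme, 1 atm), above the reactant at its lowest located minimum. Its companion entry is a 28.8 kcal/mol barrier at ωB97M-V/def2-TZVP//B3LYP-D3(BJ)/def2-SVP in the gas phase, in free energy (low modes after Grimme, 1 M), above the reactant at its lowest located minimum.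

Now we turn to where the step leads. The step has a 7.7 kcal/mol reaction energy at ωB97M-V/def2-TZVP//B3LYP-D3(BJ)/def2-SVP in the gas phase, in electronic energy, between the minima at the two ends of the path. It also has an 8.3 kcal/mol reaction energy at B3LYP-D3(BJ)/def2-SVP in the gas phase, in electronic energy, between the minima at the two ends of the path. The board further holds a 5.7 kcal/mol reaction energy at ωB97M-V/def2-TZVP//B3LYP-D3(BJ)/def2-SVP in the gas phase, in electronic energy, between the reactant and the product, each at its lowest located minimum. The blind forecast of 6.0 kcal/mol for the reaction energy in electronic energy between the reactant and the product, each at its lowest located minimum at ωB97M-V/def2-TZVP//B3LYP-D3(BJ)/def2-SVP in the gas phase lies 0.3 kcal/mol over the calculated value and counts as a hit.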